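First glance at the structures: `C[C:8](N)([OH:4])[C:9](N)(O)[CH2:2][CH3:7]>>N[C:9](O)=[CH2:2].C[C:8](N)=[O:4].[CH4:7]`.

Reading the labels: C8 carries a methyl group, an amino group and the hydroxyl group O4-H4, while C9 carries an amino group, a hydroxyl group and the ethyl group C2-C7. C8 and C9 are joined by a single bond. Going to the products, C7-H4 forms, and O4-H4, C9-C8 and C2-C7 break. C8-O4 rises to a double bond, and so does C9-C2. The atoms H4, O4, C8, C9, C2 and C7 make up the ring of six that moves.

The forecaster pictured a concerted fragmentation through that ring. The amino groups on C8 and C9 should help. The step should still be unusually demanding. The forecaster reasoned that H4 would land on a saturated carbon that would itself be leaving as methane. It reasoned that the skeleton would be cut twice rather than once. The forecaster argued that two strong single bonds and a hydroxyl bond would go in one motion. The forecaster expected a barrier above that of an ordinary retro-ene step.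

The forecaster judged the bond bookkeeping to be close to balanced. It reasoned that two carbon-carbon single bonds and an oxygen-hydrogen bond would be lost. It reasoned that a carbon-hydrogen bond and two pi bonds would be gained. The transition state should then sit near the middle of the path. At that point C9-C8 should be stretched but still unsevered. The bond O4-H4 should be stretched too, with H4 partway across to C7.

Now the height of the climb, with the convention written down once: barriers are counted from the minimum at the reactant end of the path; unless something else is named they are given in electronic energy, in the gas phase, at M06-2X/def2-TZVP//B3LYP-D3(BJ)/def2-SVP. For this step the calculation gives a 98.6 kcal/mol barrier in electronic energy above the minimum at the reactant end of the path at M06-2X/def2-TZVP//B3LYP-D3(BJ)/def2-SVP in the gas phase. The blind forecast of 62.0 kcal/mol for the barrier in electronic energy above the minimum at the reactant end of the path at M06-2X/def2-TZVP//B3LYP-D3(BJ)/def2-SVP in the gas phase lies 36.6 kcal/mol under the calculated value.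

On to the geometry, central carbon-carbon bond to begin with. The reactant minimum has a C9-C8 distance of 1.58 Å at the reactant end of the path, and the optimised saddle point has a C9-C8 distance of 2.23 Å at the transition state. The forecast of 2.15 Å for C9-C8 is 0.08 Å shorter than the calculated value and counts as a hit.

Next the hydroxyl group on C8, where the reactant minimum has an O4-H4 distance of 0.97 Å at the reactant end of the path and the saddle point has an O4-H4 distance of 1.09 Å at the transition state. The forecast of 1.25 Å for O4-H4 is 0.16 Å longer than the calculated value.

The methyl carbon C7 is the other site to look at. Its bond to C2 goes from a C2-C7 distance of 1.53 Å at the reactant end of the path to a C2-C7 distance of 2.27 Å at the transition state. The incoming hydrogen stands at a C7-H4 distance of 1.55 Å, and the methane of the product end has a C7-H4 distance of 1.10 Å at the product end of the path.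

Lengths alone give no common scale across different bonds, so bond orders come next, and here charges are IAO charges and bond orders are Wiberg bond orders in the IAO basis, at B3LYP-D3(BJ)/def2-SVP. The two carbon-carbon bonds on their way out show a C9-C8 bond order of 0.31 at the transition state and a C2-C7 bond order of 0.42. The two bonds on their way to double bonds show a C8-O4 bond order of 1.25 and a C9-C2 bond order of 1.41. For the transferring hydrogen the computed structure has a C7-H4 bond order of 0.28 and an O4-H4 bond order of 0.57.

Two charges worth keeping for later: C7 has a charge of -0.37 e on C7 at the reactant end of the path and a charge of -0.60 e on C7 at the transition state, and O4 has a charge of -0.55 e on O4 at the reactant end of the path and a charge of -0.46 e on O4 at the transition state.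

Now how far each bond has come. C9-C8 has covered 65% of the way to its product bond order, and C2-C7 has covered 59% of the way to its product bond order. C7-H4 has covered 29% of the way to its product bond order, and O4-H4 has covered 30% of the way to its product bond order. The four forming and breaking bonds have made 46% of their change in bond order on average. The blind forecast that the transition state would be central holds: the transition state is central.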